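A: Look at the reacting atoms in `C=[CH:9][C:5](O)(O)[C@@H:1](C)[CH:8]=O>>C[CH:1]=[C:5](O)O.C=[CH:9][CH:8]=O`. C5 carries two hydroxyl groups and, through C9, a vinyl group; it has no hydrogen of its own. Its neighbour C1 carries a methyl group, one hydrogen and the formyl carbon C8. C1 is also the one stereocentre in the drawing.

B: So C5 bears the vinyl group and C1 bears the formyl group. What do the two molecules on the right ask of those bonds?

A: They are `C[CH:1]=[C:5](O)O` and `C=[CH:9][CH:8]=O`. In the second, the vinyl carbon C9 is bonded to the formyl carbon C8, so C8-C9 is a new bond. In the first, C5 still has both hydroxyl groups, C1 still has its methyl group, and a double bond joins the two.

B: Then C5-C9 breaks, C1-C8 breaks, and C5-C1 rises to a double bond. What about the other bonds?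

A: The carbon-oxygen double bond at C8 and the vinyl double bond are drawn on both sides. Each hydrogen stays on its atom, and neither molecule on the right has a stereocentre. All the changes concern four carbons: C1, C5, C9 and C8. At the transition state, these reacting atoms form a ring of four atoms. As for the course of the reaction, the path runs in one stage.

B: Then three things are open. How high is that transition state, where on the path does it lie, and do the bonds change together or one after the other?

A: For the numbers, the level is B3LYP-D3(BJ)/def2-SVP in the gas phase and the energies are given in electronic energy, unless something else is named; a barrier is counted from the minimum at the reactant end of the path. Also, by bond order is meant the Wiberg bond order in the IAO basis, by charge the IAO charge.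

B: The height?

A: The climb to the saddle point comes out as a 64.0 kcal/mol barrier in electronic energy above the minimum at the reactant end of the path at B3LYP-D3(BJ)/def2-SVP in the gas phase. Beside it stands a 69.4 kcal/mol barrier in electronic energy above the minimum at the reactant end of the path at ωB97M-V/def2-TZVP//B3LYP-D3(BJ)/def2-SVP in the gas phase.

B: And its place on the path?

A: The transition state comes at 43% of the stretch of the path in which the bonds change, and judged by how far the bond changes have come, the transition state is central.

B: Which bonds do I watch a little further along?

A: Take the three bonds of the ring that touch C8 or C9: the new one and the two that break. 51% into the stretch of the path in which the bonds change, the electronic energy at B3LYP-D3(BJ)/def2-SVP in the gas phase stands at 61.1 kcal/mol above the minimum at the reactant end of the path; C8-C9 is 1.67 Å long (bond order 0.79), C5-C9 is 2.25 Å long (0.14), C1-C8 is 1.63 Å long (0.77).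

B: Do those three change together or one after the other?

A: Along the path C8-C9 changes before C1-C8, and along the path C1-C8 lags behind C5-C9. Bond by bond, C8-C9 is half changed at 38% of the stretch of the path in which the bonds change, C5-C9 is half changed at 34% of that stretch, and C1-C8 is half changed at 70% of that stretch.

B: Now look at C1-C8, the bond between the carbon that keeps the methyl group and the carbon that keeps the oxygen. What is left of it at the last point of the stretch?

A: 99% into the stretch of the path in which the bonds change, the electronic energy at B3LYP-D3(BJ)/def2-SVP in the gas phase stands at 22.3 kcal/mol above the minimum at the reactant end of the path; C8-C9 is 1.49 Å long (bond order 1.02), C5-C9 is 2.71 Å long (0.01), C1-C8 is 2.33 Å long (0.13). At 99% of that stretch the path is not yet at its end: the energy there lies 11.0 kcal/mol above the minimum at the product end of the path. The step carries an 11.3 kcal/mol reaction energy in electronic energy between the minima at the two ends of the path at B3LYP-D3(BJ)/def2-SVP in the gas phase.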